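The forecaster saw the drawn structures, the bonds that change, the level and the medium. It saw no number from the calculation. The step as drawn is `COC(OC)[S@:7](C)=O.C[C:6](=[O:2])[O:5][OH:8]>>COC(OC)[S@:7](C)(=O)=[O:8].C[C:6]([OH:2])=[O:5]`.

The step drawn here, read from left to right, is an oxidation of a sulfoxide to a sulfone by a peracid.

Partner A is `COC(OC)[S@:7](C)=O`, which bears S7, and partner B is `C[C:6](=[O:2])[O:5][OH:8]`, which bears O2, H8, O5, C6 and O8. As drawn, S7-O8 and H8-O2 form while O8-H8 and O8-O5 break. C6-O2 drops to a single bond and O5-C6 rises to a double bond.

What barrier would the structures alone suggest? The forecaster pictured the lone pair on S7 attacking O8 in a single cyclic motion. It judged that a sulfoxide sulfur would be a weaker nucleophile than a sulfide sulfur. It argued that the dimethoxymethyl group would pull density away from S7. On the other side, the forecaster reasoned that the weak O8-O5 bond would help. It also reasoned that the proton relay to O2 would lower the cost of breaking that bond. The forecaster inferred one value for the barrier from these opposing points.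

What shape would the transition state have? The forecaster reasoned that S7-O8 would stay long, with sulfur acting as a large soft nucleophile. It pictured H8 closer to a midway position, coupled to the O8-O5 cleavage. It concluded that a stretched O8-O5 and an S7-O8 short of its final length would make the transition state central.

How long is the sulfur-oxygen contact in the optimised structure? The calculation finds an S7-O8 distance of 2.15 Å at the transition state. The forecast of 2.00 Å for S7-O8 is 0.15 Å shorter than the calculated value and counts as a hit.

Where does the hydrogen stand? The bond forming to the carbonyl oxygen comes out with an H8-O2 distance of 1.69 Å. The forecast of 1.35 Å for H8-O2 is 0.34 Å shorter than the calculated value. H8 lies between O8 and O2 in this structure. O8-H8 at the transition state, 1.00 Å, is shorter than H8-O2, 1.69 Å. H8 thus lies nearer to O8, and further from a midway position, than the forecaster pictured.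

What of the oxygen-oxygen bond of partner B? Its two ends of the story are an O8-O5 distance of 1.43 Å at the reactant end of the path and an O8-O5 distance of 1.80 Å at the transition state.

How far has each bond come? By bond order is meant the Wiberg bond order in the IAO basis, by charge the IAO charge, at B3LYP-D3(BJ)/def2-SVP. The new links carry an S7-O8 bond order of 0.33 at the transition state and an H8-O2 bond order of 0.13. The old ones carry an O8-H8 bond order of 0.73 and an O8-O5 bond order of 0.52. O8-O5 has covered 47% of the way to its product bond order, and S7-O8 has covered 30% of the way to its product bond order. H8-O2 has covered 10% of the way to its product bond order, and O8-H8 has covered 5% of the way to its product bond order. On average the four forming and breaking bonds stand at 23% of their change in bond order. On the character of the saddle point: the blind forecast that the transition state would be central does not hold: the transition state is early.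

In what order do the bonds move? Along the path the bonds change in one stage. Along the path O8-O5 changes before S7-O8, and along the path H8-O2 and O8-H8 change together. The motion across the saddle point has a single imaginary frequency of 340i cm-1. O8-O5 makes up 52% of the stretching of the four forming and breaking bonds in the imaginary mode, and S7-O8 makes up 45% of the stretching of the four forming and breaking bonds in the imaginary mode.

Which way does charge run? Partner A has given up 0.41 e of charge at the transition state, and partner B has taken up 0.41 e of charge at the transition state. Among the frontier orbitals, the gap from the HOMO of partner A to the LUMO of partner B at B3LYP-D3(BJ)/def2-SVP, 5.4 eV, is smaller than the gap from the HOMO of partner B to the LUMO of partner A at B3LYP-D3(BJ)/def2-SVP, 8.5 eV.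

What remains is the energy. The level is ωB97M-V/def2-TZVP//B3LYP-D3(BJ)/def2-SVP in the gas phase and the energies are given in electronic energy with zero-point energy, unless something else is named; a barrier is counted from the separated molecules. Between the two sides of the step stands a reaction energy in electronic energy with zero-point energy between the separate, relaxed molecules of the two sides at ωB97M-V/def2-TZVP//B3LYP-D3(BJ)/def2-SVP in the gas phase that comes to -67.2 kcal/mol.

What does it cost to reach the saddle point? The electronic distortion energy of partner B at B3LYP-D3(BJ)/def2-SVP in the gas phase, 23.2 kcal/mol, is larger than that of partner A, 2.4 kcal/mol. Set against this is an electronic interaction energy of -21.2 kcal/mol between the two distorted partners at the transition state at B3LYP-D3(BJ)/def2-SVP in the gas phase. The 2.4 kcal/mol of electronic energy to distort partner A, the 23.2 kcal/mol of electronic energy to distort partner B and the electronic interaction energy of -21.2 kcal/mol between them add up to the barrier of 4.4 kcal/mol in electronic energy above the separated molecules at B3LYP-D3(BJ)/def2-SVP in the gas phase.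

How high is the climb in the energy of this text? For the step as a whole, the calculation gives a barrier in electronic energy with zero-point energy above the separated molecules at ωB97M-V/def2-TZVP//B3LYP-D3(BJ)/def2-SVP in the gas phase that comes to 20.0 kcal/mol. The blind forecast of 19.0 kcal/mol for the barrier in electronic energy with zero-point energy above the separated molecules at ωB97M-V/def2-TZVP//B3LYP-D3(BJ)/def2-SVP in the gas phase lies 1.0 kcal/mol under the calculated value and counts as a hit.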